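`C[N:3]=[C:8]=[N:5]c1cccc(Cl)c1.[O:7]=[CH:9][OH:2]`

The central carbon C8 of the carbodiimide stands between two nitrogen atoms: N3 carries a methyl group, and N5 carries a phenyl ring with a chlorine atom in the meta position. In the acid, C9 carries one hydrogen atom, the carbonyl oxygen O7 and the hydroxyl oxygen O2, and H2 is bonded to O2. The reaction as drawn is `C[N:3]=[C:8]=[N:5]c1cccc(Cl)c1.[O:7]=[CH:9][OH:2]>>C/[N:3]=[C:8](/[NH:5]c1cccc(Cl)c1)[O:7][CH:9]=[O:2]`. Two bonds form and one breaks: N5-H2 forms, C8-O7 forms and O2-H2 breaks. In the same step N5-C8 drops to a single bond, O7-C9 drops to a single bond and C9-O2 rises to a double bond, while N3-C8 is drawn double on both sides. The step drawn here, read from left to right, is an addition of a carboxylic acid to a carbodiimide over a ring of six, giving the O-acylisourea.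

How high is the saddle point between these two ends? Which kind of energy carries that height, and from which starting point is it counted? What follows is electronic energy at ωB97M-V/def2-TZVP on geometries from B3LYP-D3(BJ)/def2-SVP in the gas phase, with each barrier counted from the separated molecules, wherever nothing else is named. On that basis the step has a barrier of 6.8 kcal/mol above the separated molecules, in electronic energy at ωB97M-V/def2-TZVP//B3LYP-D3(BJ)/def2-SVP in the gas phase. The vibrational terms enter next, and the zero-point term is the one to take up at this stage. The step now shows a barrier of 5.8 kcal/mol above the separated molecules, in electronic energy with zero-point energy at ωB97M-V/def2-TZVP//B3LYP-D3(BJ)/def2-SVP in the gas phase. The enthalpy of activation is the difference in enthalpy between the transition state and the starting molecules, the heat taken up at constant pressure on reaching the saddle point. For this quantity the calculation finds a barrier of 5.2 kcal/mol above the separated molecules, in enthalpy at ωB97M-V/def2-TZVP//B3LYP-D3(BJ)/def2-SVP in the gas phase. Free energy comes next, in two treatments of the low modes and with two standard states. The harmonic treatment brings a barrier of 18.3 kcal/mol above the separated molecules, in free energy (harmonic, 1 atm) at ωB97M-V/def2-TZVP//B3LYP-D3(BJ)/def2-SVP in the gas phase. The treatment after Grimme brings a barrier of 18.6 kcal/mol above the separated molecules, in free energy (low modes after Grimme, 1 atm) at ωB97M-V/def2-TZVP//B3LYP-D3(BJ)/def2-SVP in the gas phase. The change of standard state then leads to a barrier of 16.4 kcal/mol above the separated molecules, in free energy (harmonic, 1 M) at ωB97M-V/def2-TZVP//B3LYP-D3(BJ)/def2-SVP in the gas phase, and for the Grimme treatment to a barrier of 16.7 kcal/mol above the separated molecules, in free energy (low modes after Grimme, 1 M) at ωB97M-V/def2-TZVP//B3LYP-D3(BJ)/def2-SVP in the gas phase.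

All of these values are counted from the separated molecules. What becomes of the number once the count begins at the complex that the two partners form, the minimum at the reactant end of the path? Here the step has a barrier of 17.2 kcal/mol above the complex of the two partners, in electronic energy at ωB97M-V/def2-TZVP//B3LYP-D3(BJ)/def2-SVP in the gas phase. The same starting point appears with a barrier of 16.7 kcal/mol above the complex of the two partners, in free energy (harmonic, 1 atm) at ωB97M-V/def2-TZVP//B3LYP-D3(BJ)/def2-SVP in the gas phase. The low modes after Grimme bring a barrier of 16.1 kcal/mol above the complex of the two partners, in free energy (low modes after Grimme, 1 atm) at ωB97M-V/def2-TZVP//B3LYP-D3(BJ)/def2-SVP in the gas phase. How far apart do the two starting points lie at the level of the geometries? Counted from the complex of the two partners the barrier in electronic energy at B3LYP-D3(BJ)/def2-SVP in the gas phase is 14.3 kcal/mol higher than counted from the separated molecules. Keep basis-set superposition in mind: with a double-zeta basis, partners that sit close use each other's basis functions, so the complex and the saddle point both come out a few kcal/mol too low relative to the separated molecules.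

What remains is the end of the path, the O-acylisourea `C/N=C(/Nc1cccc(Cl)c1)OC=O`. The step has a reaction energy of -4.8 kcal/mol between the minima at the two ends of the path, in electronic energy at B3LYP-D3(BJ)/def2-SVP in the gas phase. The same step shows a reaction energy of -5.2 kcal/mol between the minima at the two ends of the path, in electronic energy at ωB97M-V/def2-TZVP//B3LYP-D3(BJ)/def2-SVP in the gas phase.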